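`Fc1cccc([C:7]#[N+:6][N-:9][C:2](C2CC2)=[O:3])c1`

What has to be made is the bond C7-O3, and the drawing marks no bond as broken: `Fc1cccc([C:7]#[N+:6][N-:9][C:2](C2CC2)=[O:3])c1>>Fc1cccc(-[c:7]2[o:3][c:2](C3CC3)[n:9][n:6]2)c1`. As drawn, from left to right, this step is a ring closure of an N-acyl nitrile imine to a 1,3,4-oxadiazole. On the left, C7 carries the fluorophenyl ring and is drawn triple to N6, which bears the plus charge. N9 bears the minus charge and is joined to C2, which carries the cyclopropyl group and the oxygen O3. Closing C7-O3 joins the two ends of this chain. N9-C2 rises to a double bond, and C2-O3 drops to a single bond. C7-N6, drawn triple in the reactant, is a ring bond in the product. The product has a five-membered ring.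

What has to be known? How high does the saddle point stand above the reactant? Does that height stay put when the kind of energy changes? And where does the path end?

Any number needs a frame, and here that frame is the setting, unless another is named: electronic energy, ωB97M-V/def2-TZVP//B3LYP-D3(BJ)/def2-SVP, the gas phase, with a barrier measured from the reactant at its lowest located minimum. The saddle point then carries a 5.9 kcal/mol barrier above the reactant at its lowest located minimum, in electronic energy at ωB97M-V/def2-TZVP//B3LYP-D3(BJ)/def2-SVP in the gas phase. The next thing to ask about is the vibrational zero point, and counting it brings a 5.5 kcal/mol barrier above the reactant at its lowest located minimum, in electronic energy with zero-point energy at ωB97M-V/def2-TZVP//B3LYP-D3(BJ)/def2-SVP in the gas phase. The enthalpy of activation is the difference in enthalpy between the saddle point and the reactant, with the thermal terms of both included. For this step the calculation finds a 4.9 kcal/mol barrier above the reactant at its lowest located minimum, in enthalpy at ωB97M-V/def2-TZVP//B3LYP-D3(BJ)/def2-SVP in the gas phase.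

What does free energy make of the same saddle point? With all modes harmonic, the answer is a 6.8 kcal/mol barrier above the reactant at its lowest located minimum, in free energy (harmonic, 1 atm) at ωB97M-V/def2-TZVP//B3LYP-D3(BJ)/def2-SVP in the gas phase. Treating the low modes differently yields a 6.3 kcal/mol barrier above the reactant at its lowest located minimum, in free energy (low modes after Grimme, 1 atm) at ωB97M-V/def2-TZVP//B3LYP-D3(BJ)/def2-SVP in the gas phase. Does the standard state matter? On the molar standard state, the two treatments stand at a 6.8 kcal/mol barrier above the reactant at its lowest located minimum, in free energy (harmonic, 1 M) at ωB97M-V/def2-TZVP//B3LYP-D3(BJ)/def2-SVP in the gas phase and a 6.3 kcal/mol barrier above the reactant at its lowest located minimum, in free energy (low modes after Grimme, 1 M) at ωB97M-V/def2-TZVP//B3LYP-D3(BJ)/def2-SVP in the gas phase. And what does the change of kind do at the level of the geometry itself? At B3LYP-D3(BJ)/def2-SVP in the gas phase, free energy (harmonic, 1 atm) in place of electronic energy moves the barrier, counted from the reactant at its lowest located minimum, by 0.9 kcal/mol: the two values count as about the same.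

Where does the step lead? The path ends with a -32.1 kcal/mol reaction energy between the minima at the two ends of the path, in electronic energy at B3LYP-D3(BJ)/def2-SVP in the gas phase. The ring closure shows a -41.3 kcal/mol reaction energy between the minima at the two ends of the path, in electronic energy at ωB97M-V/def2-TZVP//B3LYP-D3(BJ)/def2-SVP in the gas phase.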